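`C=C/C=C/[c:4]1o[cH:9][cH:3][cH:6]1.O=C/[CH:5]=[CH:2]/Cl`

Two bonds have to be made: C4-C2 forms and C9-C5 forms. None of the sigma bonds of the starting molecules breaks. Within the furan ring of `C=C/C=C/[c:4]1o[cH:9][cH:3][cH:6]1`, C4-C6 drops to a single bond and C3-C9 drops to a single bond, while C6-C3 rises to a double bond. In the chloro-substituted enal `O=C/[CH:5]=[CH:2]/Cl`, C2-C5 drops to a single bond. C4 is the furan carbon that bears the butadienyl chain, and C2 is the alkene carbon that bears chlorine; C5 bears the aldehyde group and meets the unsubstituted furan carbon C9. The product `C=C/C=C/[C@@:4]12O[C@@H:9]([CH:3]=[CH:6]1)[C@H:5](C=O)[C@H:2]2Cl` is an oxygen-bridged bicycle in which the chain is left untouched. At the saddle point the reacting atoms C4, C6, C3, C9, C5 and C2 form a ring of six atoms, and the approach is exo with the enal s-cis.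

The saddle point and the minima on both sides were optimised once, and each further level is a single point on those structures. How high is the barrier at the level of the optimisation, and what does each of the other levels give for it? A convention comes before any energy: the level is B3LYP-D3(BJ)/def2-SVP in the gas phase and the energies are given in electronic energy, unless something else is named; a barrier is counted from the separated molecules. For this step the calculation finds a barrier in electronic energy above the separated molecules at B3LYP-D3(BJ)/def2-SVP in the gas phase that comes to 19.6 kcal/mol.

The remaining levels are taken by name, basis set after basis set. One single point yields a barrier in electronic energy above the separated molecules at B3LYP/6-31G(d)//B3LYP-D3(BJ)/def2-SVP in the gas phase that comes to 29.3 kcal/mol. Next comes a barrier in electronic energy above the separated molecules at B3LYP/def2-SVP//B3LYP-D3(BJ)/def2-SVP in the gas phase that comes to 30.1 kcal/mol. The computed value with the dispersion term is a barrier in electronic energy above the separated molecules at B3LYP-D3(BJ)/6-31G(d)//B3LYP-D3(BJ)/def2-SVP in the gas phase that comes to 18.8 kcal/mol. Then there is a barrier in electronic energy above the separated molecules at B3LYP-D3(BJ)/def2-TZVP//B3LYP-D3(BJ)/def2-SVP in the gas phase that comes to 24.1 kcal/mol. The series of barriers closes with a barrier in electronic energy above the separated molecules at PBE0-D3(BJ)/def2-TZVP//B3LYP-D3(BJ)/def2-SVP in the gas phase that comes to 19.2 kcal/mol.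

The reaction energy has its own entry at the geometry's level, namely a reaction energy in electronic energy between the separate, relaxed molecules of the two sides at B3LYP-D3(BJ)/def2-SVP in the gas phase that comes to -1.5 kcal/mol.

How far does each level stand from the level of the geometry? In electronic energy in the gas phase, the change from B3LYP-D3(BJ)/def2-SVP to B3LYP/6-31G(d)//B3LYP-D3(BJ)/def2-SVP raises the barrier, counted from the separated molecules, by 9.7 kcal/mol. In electronic energy in the gas phase, the change from B3LYP-D3(BJ)/def2-SVP to B3LYP/def2-SVP//B3LYP-D3(BJ)/def2-SVP raises the barrier, counted from the separated molecules, by 10.5 kcal/mol. In electronic energy in the gas phase, the change from B3LYP-D3(BJ)/def2-SVP to B3LYP-D3(BJ)/6-31G(d)//B3LYP-D3(BJ)/def2-SVP moves the barrier, counted from the separated molecules, by 0.8 kcal/mol, which counts as about the same. In electronic energy in the gas phase, the change from B3LYP-D3(BJ)/def2-SVP to B3LYP-D3(BJ)/def2-TZVP//B3LYP-D3(BJ)/def2-SVP raises the barrier, counted from the separated molecules, by 4.5 kcal/mol. In electronic energy in the gas phase, the change from B3LYP-D3(BJ)/def2-SVP to PBE0-D3(BJ)/def2-TZVP//B3LYP-D3(BJ)/def2-SVP moves the barrier, counted from the separated molecules, by 0.4 kcal/mol, which counts as about the same. Outside that comparison, ωB97M-V/def2-TZVP, which benchmarks usually find more accurate, gives this step a barrier of 20.5 kcal/mol and a reaction energy of -9.0 kcal/mol on the same geometries.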